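The ring of five atoms in which the bonds change at the transition state of `FC(F)(F)c1ccc([N:2]=[N+:7]=[N-:6])cc1.CO[C:3]#[C:8]C>>CO[c:3]1[n:2](-c2ccc(C(F)(F)F)cc2)[n:7][n:6][c:8]1C` runs from N2 through N7, N6 and C8 to C3 and back to N2. Three of these atoms belong to the azide and two to the alkyne. N2 is the nitrogen attached to the benzene ring, which carries the trifluoromethyl group para to it; N7 is the central nitrogen, drawn with a formal positive charge; N6 is the terminal nitrogen, drawn with a formal negative charge. C3 carries the methoxy group and C8 the methyl group, and a triple bond joins the two. Two bonds form, N2-C3 and N6-C8, and no bond is drawn as broken. The ends of the azide thus meet the ends of the triple bond in one definite pairing: the nitrogen bearing the benzene ring goes to the carbon bearing the methoxy group, and the terminal nitrogen goes to the carbon bearing the methyl group. C3-C8 is a triple bond in the alkyne and a ring bond in the product, and N2-N7 and N7-N6, drawn as double bonds in the azide, are ring bonds in the product as well. The product carries no formal charges. Every group outside the new ring keeps its drawn connections: the benzene ring stays on N2, the methoxy group on C3 and the methyl group on C8. What remains to be stated for this step is the height of its barrier.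

Energies are electronic, at B3LYP-D3(BJ)/def2-SVP; the barrier is counted from the complex of the two partners; each number in a solvent rests on single points at the gas-phase geometries and is set against the gas phase; 0.5 kcal/mol or less counts as about the same. For this step the calculation finds a barrier of 20.7 kcal/mol in the gas phase. For acetonitrile, the conductor-like model raises the barrier by 0.9 kcal/mol; SMD raises it by 0.4 kcal/mol: the second counts as about the same as in the gas phase. For toluene, the conductor-like model raises the barrier by 0.5 kcal/mol; SMD lowers it by 0.4 kcal/mol: both count as about the same as in the gas phase. Acetonitrile and toluene leave the barrier about where the other does, 0.4 kcal/mol apart, both in the conductor-like model. By charge is meant the IAO charge. The labelled atoms are N2, N7 and N6 of the azide and C3 and C8 of the alkyne: N2-C3 and N6-C8 are the new bonds at them, and N2-N7, N7-N6 and C3-C8 change their order. The labelled atoms bear 0.22 e less charge, whatever its sign, at the transition state than at the reactant end of the path. Take 100 steps computed alike whose labelled atoms bear over 0.10 e less charge, signs aside, at the transition state: acetonitrile in the conductor-like model lowers the barrier in 31 of them, leaves it about the same in 36 and raises it in 33; this step is among the 33 with the higher barrier; in SMD acetonitrile leaves this step's barrier about the same.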